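Bonds to make and break in `O=[C:2]([CH:8]=[N+:1]=[N-:7])[CH2:4]c1ccoc1>>[N:7]#[N:1].O=[C:2]=[CH:8][CH2:4]c1ccoc1`: C4-C8 forms and C4-C2 breaks, which moves the methylene carbon C4 off the carbonyl carbon C2 and onto C8, and C8-N1 breaks, which releases N1 and N7 as dinitrogen. Now the starting molecule, for my own reference. It is a diazoketone. C2 carries the carbonyl oxygen and sits between C4 and C8. C8 is the diazo carbon: it bears one hydrogen and the chain of N1 and N7, with the formal positive charge on N1 and the formal negative charge on the terminal N7. C4 is a methylene group, and its remaining bond goes to a five-membered furan ring, through a ring carbon that has no bond to the ring oxygen. The ring holds four carbons and one oxygen, and C4 is the one atom between it and C2. In the products, N1-N7 rises to a triple bond in free dinitrogen. C2-C8 rises to a double bond, giving a ketene: C2 now bears the oxygen and C8 alone, and C8 bears its hydrogen and C4.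

A card (a summary in numbers, counted over reactions of one class) of this reaction's class rests on 47 reactions that we have computed ourselves; each is, as drawn, a Wolff rearrangement; all of them start from a diazoketone whose carbonyl carbon is bound to a CH2 group or a saturated CH group. All energies here are electronic, at ωB97M-V/def2-TZVP//B3LYP-D3(BJ)/def2-SVP in the gas phase, and a barrier is measured from the minimum at the reactant end of the path. With 33.9 kcal/mol as their median, eight of ten of the card's barriers fall between 32.7 kcal/mol and 37.0 kcal/mol. On its own members, one left out at a time, the card's estimate errs by 1.4 kcal/mol on the mean and stays within two kcal/mol for 81% of them. The estimate for this reaction is 33.9 kcal/mol: the median of the members beside it. The barrier that the calculation finds for this reaction is 34.8 kcal/mol. This barrier lies inside the span in which eight of ten of the card's barriers lie. The estimate missed by 0.9 kcal/mol, too low; that is smaller than the card's mean error of 1.4 kcal/mol. At the saddle point, the card has C4-C8 between 2.21 Å and 2.28 Å in eight of ten reactions and estimates 2.24 Å; calculated: 2.25 Å; the card has C4-C2 between 1.59 Å and 1.66 Å in eight of ten reactions and estimates 1.61 Å; calculated: 1.62 Å; the card has C8-N1 between 2.09 Å and 2.22 Å in eight of ten reactions and estimates 2.16 Å; calculated: 2.09 Å.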